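Start with me at the reactant end of the path, where you have two separate molecules and every drawn bond is still in place. Here is the reaction as drawn: `C[CH:3]=[N+:1]=[N-:7].C[C:4](CO)=[CH2:2]>>C[C@@H:3]1[N:1]=[N:7][CH2:2][C@:4]1(C)CO`. Take the left-hand molecule. C3 carries a methyl group and one hydrogen and is double-bonded to N1; N1 bears the formal positive charge, and N7, the terminal nitrogen, bears the formal negative charge. Now take the right-hand molecule. C4 carries a methyl group and a hydroxymethyl group and is double-bonded to C2, a methylene end.

The step drawn here, read from left to right, is a 1,3-dipolar cycloaddition of a diazo compound to an alkene.

Now read the other side of the arrow, and you find a five-membered ring that runs C3, N1, N7, C2, C4. What must happen to get there? Two bonds form, C3-C4 and N7-C2, so the methyl-bearing carbon of the diazo compound ends up joined to the substituted alkene carbon, and the terminal nitrogen to the methylene end. C3-N1 drops to a single bond, and C4-C2 drops to a single bond. N1-N7 stands drawn as a double bond on both sides of the arrow. The hydroxymethyl group is drawn unchanged throughout, and it ends up on C4, a ring carbon that also holds the methyl group.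

The drawing leaves you two things to find out along the path: where the transition state lies and how high it stands. You need two conventions for that. Here is the first: unless something else is named, an energy here is an electronic energy at B3LYP-D3(BJ)/def2-SVP in the gas phase and a barrier is counted from the complex of the two partners. And the second: charges are IAO charges and bond orders are Wiberg bond orders in the IAO basis.

The atoms to watch are C3 and C4, and N7 and C2. 1% of the way along the stretch of the path in which the bonds change, the electronic energy at B3LYP-D3(BJ)/def2-SVP in the gas phase lies 8.1 kcal/mol above the complex of the two partners; C3-C4 measures 2.74 Å (bond order 0.05), N7-C2 measures 2.63 Å (0.05).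

Where does the transition state lie? The transition state comes at 42% of the stretch of the path in which the bonds change.

And how far have the bond changes come there? Judged by how far the bond changes have come at the transition state, 34% on average (under 40% early, over 60% late), the transition state is early; the per cent of the stretch says where it lies on the way, which is another measure.

How high is the barrier? The climb comes out as a 17.7 kcal/mol barrier above the complex of the two partners, in electronic energy at B3LYP-D3(BJ)/def2-SVP in the gas phase. Beside it stands a 19.8 kcal/mol barrier above the complex of the two partners, in electronic energy at ωB97M-V/def2-TZVP//B3LYP-D3(BJ)/def2-SVP in the gas phase. Along the path the bonds change in one stage.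

Now go on beyond the transition state and look again at C3-C4 and N7-C2, the two bonds that form. 49% of the way along the stretch of the path in which the bonds change, the electronic energy at B3LYP-D3(BJ)/def2-SVP in the gas phase lies 17.0 kcal/mol above the complex of the two partners; C3-C4 measures 2.19 Å (bond order 0.44), N7-C2 measures 2.17 Å (0.42).

The path goes on beyond the point at 49% of that stretch: the energy there is still 44.3 kcal/mol above the minimum at the product end of the path. The calculation gives a reaction energy that comes to -27.3 kcal/mol between the minima at the two ends of the path, in electronic energy at B3LYP-D3(BJ)/def2-SVP in the gas phase. On the same geometries the more reliable ωB97M-V/def2-TZVP gives this step a reaction energy of -34.9 kcal/mol.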